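The azide `COC[N:5]=[N+:2]=[N-:3]` carries a methoxymethyl group on N5, at one end of the nitrogen chain N5, N2, N3, and N3 at the other end carries no substituent. The alkene `C[C:8](C)=[CH:4]C(=O)C(F)(F)F` has two methyl groups on C8, while C4 bears one hydrogen and a ketone carbonyl group that also holds the trifluoromethyl group. The step as drawn is `COC[N:5]=[N+:2]=[N-:3].C[C:8](C)=[CH:4]C(=O)C(F)(F)F>>COC[N:5]1[N:2]=[N:3][C@H:4](C(=O)C(F)(F)F)[C:8]1(C)C`. As drawn, from left to right, this step is a 1,3-dipolar cycloaddition of an azide to an alkene. N3-C4 and N5-C8 are the two new bonds, and in the product they close a ring of five atoms: N5, N2, N3, C4 and C8. C8-C4 drops to a single bond, and N5-N2 drops to a single bond as well.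

The forecaster mistook N3 for the nucleophilic end of the azide, which is in fact the substituted nitrogen N5. It reasoned that the trifluoromethyl ketone should drain electron density from the alkene. From its mistaken premise about N3, the forecaster argued that polarization by the carbonyl should make C8 the natural site for N3, so the pairing as drawn should be the demanding one. The forecaster expected the methoxymethyl arm to add to the cost, since N5 would have to bond to the carbon with two methyl groups. A trisubstituted alkene should also react more slowly than a terminal one. The forecaster concluded that these effects should raise the barrier. For the overall energy, exchanging one pi bond of each partner for two sigma bonds would normally be strongly downhill. The forecaster expected the methyl groups on C8 and the lost conjugation between alkene and ketone to eat into that gain. It judged that the step should be clearly exothermic but not extreme.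

Energies are given in electronic energy at ωB97M-V/def2-TZVP//B3LYP-D3(BJ)/def2-SVP in the gas phase and a barrier is counted from the complex of the two partners, unless something else is named. The saddle point of this step stands at a barrier that comes to 22.4 kcal/mol above the complex of the two partners, in electronic energy at ωB97M-V/def2-TZVP//B3LYP-D3(BJ)/def2-SVP in the gas phase. The blind forecast of 27.0 kcal/mol for the barrier in electronic energy above the complex of the two partners at ωB97M-V/def2-TZVP//B3LYP-D3(BJ)/def2-SVP in the gas phase turned out 4.6 kcal/mol too high.

The first term to enter brings a barrier that comes to 22.5 kcal/mol above the complex of the two partners, in electronic energy with zero-point energy at ωB97M-V/def2-TZVP//B3LYP-D3(BJ)/def2-SVP in the gas phase. The enthalpy of activation is the heat content of the saddle point minus that of the starting complex, so it carries the thermal energy of molecular motion on top of the zero-point term. Next in line stands a barrier that comes to 21.4 kcal/mol above the complex of the two partners, in enthalpy at ωB97M-V/def2-TZVP//B3LYP-D3(BJ)/def2-SVP in the gas phase. Passing to free energy yields a barrier that comes to 24.8 kcal/mol above the complex of the two partners, in free energy (harmonic, 1 atm) at ωB97M-V/def2-TZVP//B3LYP-D3(BJ)/def2-SVP in the gas phase. The barrier, counted from the complex of the two partners, rises by 2.4 kcal/mol when free energy (harmonic, 1 atm) takes the place of electronic energy at B3LYP-D3(BJ)/def2-SVP in the gas phase. The treatment of the low modes brings a barrier that comes to 24.0 kcal/mol above the complex of the two partners, in free energy (low modes after Grimme, 1 atm) at ωB97M-V/def2-TZVP//B3LYP-D3(BJ)/def2-SVP in the gas phase. The choice of standard state comes next, with a barrier that comes to 24.8 kcal/mol above the complex of the two partners, in free energy (harmonic, 1 M) at ωB97M-V/def2-TZVP//B3LYP-D3(BJ)/def2-SVP in the gas phase. The low-mode treatment in that standard state has a barrier that comes to 24.0 kcal/mol above the complex of the two partners, in free energy (low modes after Grimme, 1 M) at ωB97M-V/def2-TZVP//B3LYP-D3(BJ)/def2-SVP in the gas phase.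

The path ends with a reaction energy of -13.3 kcal/mol between the minima at the two ends of the path, in electronic energy at B3LYP-D3(BJ)/def2-SVP in the gas phase. The same path has a reaction energy of -19.8 kcal/mol between the minima at the two ends of the path, in electronic energy at ωB97M-V/def2-TZVP//B3LYP-D3(BJ)/def2-SVP in the gas phase. The blind forecast of -23.0 kcal/mol for the reaction energy in electronic energy between the minima at the two ends of the path at ωB97M-V/def2-TZVP//B3LYP-D3(BJ)/def2-SVP in the gas phase turned out 3.2 kcal/mol too low.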